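At the transition state of this step, where does the proton stand, and how much is left of the acetyl carbon's bond to the ring nitrogen? The reaction as drawn is `N#C/C(=C\c1ccc(O)c(O)c1)C(=O)OC[C@@H]([C@H](O)c1ccccc1)[OH:3].CN(C)c1cc[n+:1]([C:7](C)=O)cc1.CC(C)C(=O)[O-:2]>>C[C:7](=O)[O:3][C@@H](COC(=O)/C(C#N)=C/c1ccc(O)c(O)c1)[C@H](O)c1ccccc1.CC(C)C(=O)[OH:2].CN(C)c1cc[n:1]cc1`. What happens here is an acyl transfer from an acyl pyridinium ion to an alcohol, with a carboxylate taking the proton.

Begin with what the drawing settles. The substrate carries two hydroxyl groups on adjacent carbons, and only one of them reacts: O3, on the carbon that also bears a methylene group. The neighbouring carbon holds the second hydroxyl group and a phenyl ring. The methylene carries the ester oxygen, and the acid part of that ester holds a cyano group and a dihydroxyphenyl ring; none of these groups has a bond that changes in this step.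

In the acetyl dimethylaminopyridinium, C7 bears a methyl group and a carbonyl oxygen, and its third neighbour is N1, the ring nitrogen with the formal positive charge. A dimethylamino group stands on the ring carbon opposite N1. The isobutyrate holds the formal negative charge, and O2 is one of its two carboxylate oxygens.

Comparing the two sides of the drawing shows what must change. O3-C7 forms and C7-N1 breaks, so the acetyl group changes hands. O3-H3 breaks and H3-O2 forms, so the proton goes to the carboxylate. The products are the acetate ester at O3, isobutyric acid and the neutral dimethylaminopyridine.

What has to be known now? How long is each of these bonds at the saddle point? How much of its bond to N1 does C7 keep, and how much has it gained to O3? Where is H3 between O3 and O2?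

The reactant supplies one yardstick: the computation finds C7-N1 measuring 1.47 Å at the reactant end and an O3-H3 distance of 1.01 Å at the start of the path. The product supplies the other, with O3-C7 of length 1.37 Å at the path's product end and an H3-O2 distance of 0.98 Å at the product end of the path. Between these two pictures, the optimised saddle point has 1.99 Å for O3-C7 and 1.15 Å for H3-O2 and 1.53 Å for C7-N1 and 1.27 Å for O3-H3 at the saddle.

What do bond orders add to these lengths? For these, the bond orders are Wiberg's, by GFN2-xTB. Between O3 and N1, C7 carries O3-C7 with a bond order of 0.29 at the saddle point and C7-N1 with a bond order of 0.83. Between O3 and O2, H3 carries O3-H3 with a bond order of 0.32 and H3-O2 with a bond order of 0.51.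

That leaves the energy, and a sceptic wants its terms stated. For the energies here, the scale is gas-phase electronic energy, from the path's first minimum; at the reactant end the molecules form a single complex. OrbMol v2 (a neural network potential) supplied the coordinates and energies. The potential imitates ωB97M-V with def2-TZVPD. Every electronic energy includes a correction from a small network trained on similar steps at the potential's target DFT level. How high is the saddle point? The computed step has a barrier that comes to 8.5 kcal/mol. And the products? On that side comes a reaction energy of -14.0 kcal/mol between the minima at either end, where the products remain together as one complex. The start is one located arrangement of the partners, in one conformer, which need not be the lowest. Zero-point energy is left out of the electronic energies, while a hydrogen moves in this step. The path ends with the pyridine off the carbon, and a shallow adduct in between cannot be ruled out at the reference level.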